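I start with the drawing: `N(C(=O)c1c2[n:4]cccn2nc1C)[C@H](c1ccc(cc1)OC)CC.C[CH2:7][Br:6]>>c1cc[n+:4](c2n1nc(C)c2C(N[C@@H](CC)c1ccc(OC)cc1)=O)[CH2:7]C.[Br-:6]`. N4 sits in a fused bicycle of a five-membered and a six-membered ring. It has two ring neighbours: a ring carbon bearing hydrogen and a ring-fusion carbon. That ring-fusion carbon is bonded to the ring carbon that carries the carboxamide group. The amide nitrogen carries a stereocentre with an ethyl group and a methoxyphenyl ring. C7 is the methylene carbon of the bromoethane, and it bears a methyl group and Br6. In the product, N4 has three carbon neighbours and a positive formal charge. Br6 stands alone as bromide.

In kind, the step is a halide displacement at carbon by the ring nitrogen of a pyridine-type heteroarene.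

I need two changes. N4-C7 forms. C7-Br6 breaks. I commit to that.

Now the forecast from the structures alone. The forecaster reasoned that turning two neutral partners into a cation and an anion would be costly. It thought that the fused bicycle and the carboxamide group would draw density from N4. It expected the neighbouring amide to obstruct the attack. It expected the methyl group on C7 to add to the cost. The forecaster pictured a late transition state with C7-Br6 clearly stretched. It expected N4-C7 to be somewhat long there, on account of that obstruction.

I want a yardstick for the lengths. Two values give me one: C7-Br6 at 1.95 Å at the reactant end of the path and N4-C7 at 1.49 Å at the product end of the path. Now the saddle point. The optimised structure has N4-C7 at 1.91 Å and C7-Br6 at 2.62 Å at the transition state. For the forming bond, the guess of 2.02 Å for N4-C7 ended up 0.11 Å too long. The forecast of 2.55 Å for C7-Br6 lay 0.07 Å too short.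

How straight is the line through the three reacting atoms? The calculation gives an angle N4-C7-Br6 of 160° at the transition state.

GFN2-xTB yielded the Wiberg bond orders and the charges. Bond orders come next. I read an N4-C7 bond order of 0.43 at the saddle and a C7-Br6 bond order of 0.43.

Which partner gives electrons? The substrate has given up charge at the saddle point, and the bromoethane has taken up charge at the transition state.

One question remains: how high is this step?

The zero is the complex of both partners, with gas-phase free energy (Grimme's treatment of low modes, at 298 K and 1 atm), unless noted.

A neural network potential named OrbMol v2 produced both geometries and energies.

The calculation gives the step a 44.3 kcal/mol barrier. The blind guess of 32.0 kcal/mol for the barrier proved 12.3 kcal/mol too low. The barrier is that of one initial conformer. The potential was fitted to ωB97M-V/def2-TZVPD.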